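Let us stand at the reactant end of the path, where every bond is still as drawn. You have `O=C(O)CC/[CH:6]=[O+:3]/[O-:4]` in front of you. Read it from the right. C6 carries one hydrogen and a double bond to O3; O3 bears the formal positive charge and is joined to O4, which bears the formal negative charge. On the other side of C6 hangs a chain of two methylene groups that ends in a carboxylic acid group. That chain appears unchanged in the product, so you can leave it alone.

Now look at the product, `O=C(O)CC[CH:6]1[O:4][O:3]1`. What is new? C6, O3 and O4 make a ring of three atoms, and both formal charges are gone. To close that ring one new bond is needed: C6-O4 forms. The other change is in the bond that was drawn double: C6-O3 drops to a single bond. The link from O3 to O4 is drawn single on both sides.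

So you have one atom, O4, that has to find C6 across the oxygen in the middle. That leaves you with some questions to carry along the path. Where in the stretch of bond change does the transition state lie? How long is C6-O4 there, and how much of a bond is it? How high is the barrier? And where does the energy stand when the ring is all but closed?

Two conventions, and then we walk. On the bonding side, the bond orders are of Wiberg's kind, in the IAO basis and the charges are IAO charges. On the energy side, what follows is electronic energy at B3LYP-D3(BJ)/def2-SVP in the gas phase wherever nothing else is named, with each barrier counted from the minimum at the reactant end of the path.

Does the path pause anywhere on the way? In the calculation, the path has a single stage. There is then one saddle point to locate, and the transition state lies at 3% of the stretch of the path in which the bonds change. How do you classify that? Judged by how far the bond changes have come, the transition state is early.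

Go to that place and look at the gap between C6 and O4. 3% into the stretch of the path in which the bonds change, the electronic energy at B3LYP-D3(BJ)/def2-SVP in the gas phase stands at 18.7 kcal/mol above the minimum at the reactant end of the path; C6-O4 is 2.01 Å long (bond order 0.41).

That energy is the top of the path, and you can write it down as the answer to the third question: the ring closure has a barrier in electronic energy above the minimum at the reactant end of the path at B3LYP-D3(BJ)/def2-SVP in the gas phase that comes to 18.7 kcal/mol. A single-point energy on the same geometries gives a barrier in electronic energy above the minimum at the reactant end of the path at ωB97M-V/def2-TZVP//B3LYP-D3(BJ)/def2-SVP in the gas phase that comes to 15.6 kcal/mol.

Keep your eye on the same pair of atoms as you move on toward the product. At which place has the new bond covered the middle of its own change? Following its bond order along the path, C6-O4 is half changed at 38% of the stretch of the path in which the bonds change.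

What remains is the last question. Move to the product end of the stretch, and look once more at the distance from C6 to O4, at its bond order, and at the energy. 97% into the stretch of the path in which the bonds change, the electronic energy at B3LYP-D3(BJ)/def2-SVP in the gas phase stands at 12.1 kcal/mol below the minimum at the reactant end of the path; C6-O4 is 1.50 Å long (bond order 0.90).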